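`C[N+:1]([BH-:4](C1CC1)C1CC1)=[CH2:5]`

From the drawing: two cyclopropyl groups sit on B4, a methyl group sits on N1, and the reacting hydrogen H4 starts out on B4. The step as drawn is `C[N+:1]([BH-:4](C1CC1)C1CC1)=[CH2:5]>>C[N:1]([B:4](C1CC1)C1CC1)[CH3:5]`.

The step drawn here, read from left to right, is a hydride shift from boron to carbon in the Lewis adduct of a borane and an imine. The step starts from the Lewis adduct of the borane and the imine, and the B-N bond stays; the saddle point and the path are computed here for that adduct alone, in the gas phase.

Left side, one molecule, `[CH2:5]=[N+:1](C)[BH-:4](C1CC1)C1CC1`: boron is four-coordinate here, with a formal minus charge on B4 and a formal plus charge on N1. C5 is a methylene end, drawn double to N1, and it holds two hydrogens of its own. Right side, again one molecule, `C[N:1]([CH3:5])[B:4](C1CC1)C1CC1`: no formal charges anywhere, and B4 is three-coordinate. Note to self, the bookkeeping is short. One bond is new on the product side: H4-C5 forms. One bond is gone: B4-H4 breaks. C5-N1 drops to a single bond. B4 and C5 are both bound to N1, which puts the old and new partners of H4 two bonds apart. With H4 on it, C5 is a methyl carbon carrying three hydrogens, and N1 now bears two methyl groups that are alike as drawn. The methylene end of the left side has no counterpart on the right, and neither do the two formal charges.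

Both reaction energies are differences between the reactant and the product, each at its lowest located minimum, product side less reactant side; energies, geometries and harmonic frequencies alike come from B3LYP-D3(BJ)/def2-SVP, gas phase; throughout this class one molecule becomes another. A correction of +1.5 kcal/mol leads from this step's reaction energy of -30.8 kcal/mol in electronic energy to -29.3 kcal/mol with zero-point energy. With the count of molecules unchanged no vibration is won from free motion or lost to it; each vibration holds zero-point energy even at absolute zero, and the correction comes from how stiff the vibrations are on either side. Taking every class together, over 14,077 computed steps in which one molecule becomes another, none larger than 26 non-hydrogen atoms, around a median of 0.0 kcal/mol, four in five of the corrections lie from -0.9 kcal/mol to +1.8 kcal/mol; for any such step of a class not counted here the electronic reaction energy stands as the estimate; margin 1.8 kcal/mol. +1.8 kcal/mol is the median correction of 90 counted steps of this one class; four in five of them lie from +1.1 kcal/mol to +2.8 kcal/mol; this step's own correction lies inside that range. The reaction energy with zero-point energy of a further step of this class is estimated by its electronic reaction energy plus 1.8 kcal/mol, the margin being 1.0 kcal/mol (how far that range reaches from its median); both margins are on the correction between the two kinds of energy, neither on the level's own error. This step by the coarser rule: -30.8 kcal/mol unchanged, against -29.3 kcal/mol from the calculation, a gap of 1.5 kcal/mol, inside that rule's margin of 1.8 kcal/mol. The class's rule yields -30.8 kcal/mol plus 1.8 kcal/mol, that is -29.0 kcal/mol, and leaves 0.3 kcal/mol to the computed -29.3 kcal/mol: inside the class's margin of 1.0 kcal/mol; the nearer estimate is the class's.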